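`COC(=O)O[C:9]1=[C:8](C(F)(F)F)[C@H:2]2CC[C@@H:1]1[C:6]2=[O:3]`

What has to be made and broken at C1, C2 and C6 in `COC(=O)O[C:9]1=[C:8](C(F)(F)F)[C@H:2]2CC[C@@H:1]1[C:6]2=[O:3]>>COC(=O)O[C:9]1=[CH:1]CC[CH:2]=[C:8]1C(F)(F)F.[C-:6]#[O+:3]`?

The step drawn here, read from left to right, is a cheletropic loss of carbon monoxide from a cyclic ketone to a diene.

Which bonds are gone on the product side? C2-C6 breaks and C1-C6 breaks, the two bonds that tie C6 into the ring system of the reactant. No two atoms are joined on the product side that stand apart on the reactant side.

What is the molecule on the left? It is a bridged bicyclic ketone with seven ring atoms. The carbonyl carbon C6 forms a one-atom bridge between C1 and C2. A two-carbon bridge of C8 and C9 and a second one of two methylene groups link the same two atoms.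

What are the two molecules on the right? One is carbon monoxide, made of C6 and O3. C6-O3 is drawn double in the ketone and triple here, with a formal negative charge on C6 and a formal positive charge on O3. The other is a six-membered carbon ring with two double bonds.

Where do those double bonds stand? C2-C8 rises to a double bond and C9-C1 rises to a double bond, while C8-C9 drops to a single bond. C1, C9, C8 and C2 are the four carbons of the diene, with C1 and C2 at its ends.

What sits on these four carbons? C1 and C2 each carry one hydrogen and are stereocentres in the ketone. C9 bears the oxygen of the methyl carbonate group, and C8 bears the trifluoromethyl group.

Energies, geometries and harmonic frequencies alike come from B3LYP-D3(BJ)/def2-SVP, gas phase; in this class one molecule becomes two; each reaction energy is the difference between the separate, relaxed molecules of the two sides: what the product side has, less what the reactant side has. The electronic reaction energy of this step, 10.8 kcal/mol, becomes 6.7 kcal/mol with zero-point energy: the correction amounts to -4.1 kcal/mol. The correction is a change in zero-point energy, the energy that every vibration keeps even at absolute zero: two molecules made from one have fewer vibrations together than the one had. Leaving the class aside and counting all 8,144 computed steps in which one molecule becomes two, none larger than 24 non-hydrogen atoms, the middle one of the corrections is -3.8 kcal/mol; four in five stay between -5.0 kcal/mol and -2.4 kcal/mol; a step of an unknown class can go by this: take 3.8 kcal/mol off its electronic reaction energy, give or take 1.4 kcal/mol. Counting this class alone, 454 steps give a median correction of -4.1 kcal/mol, four in five between -4.3 kcal/mol and -3.8 kcal/mol; this step's own correction lies inside that range. The finer rule puts the reaction energy with zero-point energy of a further step of the class at its electronic reaction energy less 4.1 kcal/mol, margin 0.3 kcal/mol, that range's farthest reach from its median; both margins are on the correction between the two kinds of energy, neither on the level's own error. This step by the coarser rule: 7.0 kcal/mol, against 6.7 kcal/mol from the calculation, a gap of 0.3 kcal/mol, inside that rule's margin of 1.4 kcal/mol. The class's rule on this step: 10.8 kcal/mol less 4.1 kcal/mol gives 6.7 kcal/mol, which is the computed value to the tenth; on this step the class's rule is the closer of the two.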